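I start from the drawing: `C[C:8]1=[CH:11][C@@H:3]2[C:7](=O)[O:5][C@H:6]1[CH:10]=[C:4]2c1ncco1>>C[c:8]1[cH:11][cH:3][c:4](-c2ncco2)[cH:10][cH:6]1.O=[C:7]=[O:5]`. C3 and C6 are the two bridgeheads. C3 carries the carbonyl carbon C7, and C6 carries the ring oxygen O5. C7 and O5 are joined to each other, so they form a lactone bridge. Beside C3 stands C4, which bears the oxazole ring. Beside C6 stands C8, which bears the methyl group. C11-C8 and C4-C10 are both drawn double. I commit to the bonds that go: C3-C7 breaks, and C6-O5 breaks. That frees C7 and O5 as carbon dioxide and leaves a six-membered carbon ring, drawn aromatic.

As drawn, from left to right, this step is a retro-Diels-Alder loss of carbon dioxide from the bicyclic adduct of a 2-pyrone and an alkyne.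

Before any number, I ask what the structures promise. The forecaster reasoned that the product side would gain a full aromatic ring and a very stable carbon dioxide molecule. It judged that the driving force should be large. On the barrier, the forecaster argued that the developing aromatic ring should ease the climb. It argued that the oxygen at O5 should make the C6-O5 cleavage easy.

Now I need a convention: barriers are counted from the reactant at its lowest located minimum; unless something else is named they are given in electronic energy, in the gas phase, at ωB97M-V/def2-TZVP//B3LYP-D3(BJ)/def2-SVP. I take the climb next. The calculation gives a 20.8 kcal/mol barrier in electronic energy above the reactant at its lowest located minimum at ωB97M-V/def2-TZVP//B3LYP-D3(BJ)/def2-SVP in the gas phase. As for that height, the blind forecast of 26.0 kcal/mol for the barrier in electronic energy above the reactant at its lowest located minimum at ωB97M-V/def2-TZVP//B3LYP-D3(BJ)/def2-SVP in the gas phase was 5.2 kcal/mol too high.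

I move the zero now. The path itself carries a 19.8 kcal/mol barrier in electronic energy above the minimum at the reactant end of the path at ωB97M-V/def2-TZVP//B3LYP-D3(BJ)/def2-SVP in the gas phase.

Next I go back to the original zero and vary the level. I keep the same geometries. With the saddle point and the minima on both sides kept as optimised at B3LYP-D3(BJ)/def2-SVP, the barrier in electronic energy above the reactant at its lowest located minimum in the gas phase comes to 15.6 kcal/mol at B3LYP-D3(BJ)/def2-SVP, 21.0 kcal/mol at M06-2X/6-311+G(d,p), 22.1 kcal/mol at M06-2X/6-31G(d), 19.4 kcal/mol at PBE0-D3(BJ)/def2-SVP and 20.8 kcal/mol at ωB97M-V/def2-TZVP. I take each shift against the geometry's own level. Going from B3LYP-D3(BJ)/def2-SVP to M06-2X/6-311+G(d,p)//B3LYP-D3(BJ)/def2-SVP, in electronic energy in the gas phase, raises the barrier, counted from the reactant at its lowest located minimum, by 5.4 kcal/mol. Then, going from B3LYP-D3(BJ)/def2-SVP to M06-2X/6-31G(d)//B3LYP-D3(BJ)/def2-SVP, in electronic energy in the gas phase, raises the barrier, counted from the reactant at its lowest located minimum, by 6.5 kcal/mol. Likewise, going from B3LYP-D3(BJ)/def2-SVP to PBE0-D3(BJ)/def2-SVP//B3LYP-D3(BJ)/def2-SVP, in electronic energy in the gas phase, raises the barrier, counted from the reactant at its lowest located minimum, by 3.8 kcal/mol.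

I add solvent last. Going from the gas phase to a conductor-like polarizable continuum model of acetonitrile at B3LYP-D3(BJ)/def2-SVP, in electronic energy, lowers the barrier, counted from the reactant at its lowest located minimum, by 1.2 kcal/mol. Next, going from the gas phase to the SMD (solvation model based on density) continuum model of acetonitrile at B3LYP-D3(BJ)/def2-SVP, in electronic energy, moves the barrier, counted from the reactant at its lowest located minimum, by 0.8 kcal/mol, which counts as about the same. I turn to the other solvent. Going from the gas phase to a conductor-like polarizable continuum model of toluene at B3LYP-D3(BJ)/def2-SVP, in electronic energy, moves the barrier, counted from the reactant at its lowest located minimum, by 0.6 kcal/mol, which counts as about the same. Then, going from the gas phase to the SMD (solvation model based on density) continuum model of toluene at B3LYP-D3(BJ)/def2-SVP, in electronic energy, moves the barrier, counted from the reactant at its lowest located minimum, by 0.4 kcal/mol, which counts as about the same.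

Only the destination of the step remains. The path closes with a -47.0 kcal/mol reaction energy in electronic energy between the minima at the two ends of the path at ωB97M-V/def2-TZVP//B3LYP-D3(BJ)/def2-SVP in the gas phase. I also note a -51.8 kcal/mol reaction energy in electronic energy between the minima at the two ends of the path at B3LYP-D3(BJ)/def2-SVP in the gas phase. I write down a -42.5 kcal/mol reaction energy in electronic energy between the separate, relaxed molecules of the two sides at ωB97M-V/def2-TZVP//B3LYP-D3(BJ)/def2-SVP in the gas phase. The blind forecast of -45.0 kcal/mol for the reaction energy in electronic energy between the separate, relaxed molecules of the two sides at ωB97M-V/def2-TZVP//B3LYP-D3(BJ)/def2-SVP in the gas phase was 2.5 kcal/mol too low.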